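On the left stand two molecules. In `C[C:4](=[CH2:6])[C:5](F)=[CH2:8]` a methyl group sits on C4 and a fluorine on C5, and each of these carbons carries a methylene end: C6 on C4, C8 on C5. In `COCC[CH:1]=[O:3]` the carbonyl carbon C1 bears a hydrogen and a chain that ends in a methoxy group, and O3 is the carbonyl oxygen.

Which bonds change? Drawn whole, the step is `C[C:4](=[CH2:6])[C:5](F)=[CH2:8].COCC[CH:1]=[O:3]>>COCC[C@@H:1]1[CH2:6][C:4](C)=[C:5](F)[CH2:8][O:3]1`. The step drawn here, read from left to right, is a hetero-Diels-Alder reaction of a diene with a heterodienophile. C6-C1 forms and C8-O3 forms, and a ring of six atoms closes. C4-C5 rises to a double bond, while C6-C4, C5-C8 and C1-O3 each drop to a single bond.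

How hard should this be from the structures alone? The forecaster reasoned that an unactivated aldehyde would be a weak two-atom partner. It judged that the fluorine on C5 would make C8 the more nucleophilic end. It reasoned that the bond from C8 to oxygen would leave the natural charge match unused. The forecaster concluded that the barrier would exceed that of an activated all-carbon pair.

How far should the step fall overall? The forecaster reasoned that the new carbon-carbon and carbon-oxygen bonds would pay for the lost pi bonds. It expected the step to be exothermic, though a strong carbonyl pi bond would make it less so than an all-carbon case.

Which number is the barrier? One saddle point can carry several correct values, according to the kind of energy, the zero, the level and the medium. Unless the sentence names something else, read every energy as electronic energy at ωB97M-V/def2-TZVP on geometries from B3LYP-D3(BJ)/def2-SVP in the gas phase and every barrier as measured from the separated molecules. On that footing the calculation gives a 30.6 kcal/mol barrier in electronic energy above the separated molecules at ωB97M-V/def2-TZVP//B3LYP-D3(BJ)/def2-SVP in the gas phase. The blind forecast of 28.0 kcal/mol for the barrier in electronic energy above the separated molecules at ωB97M-V/def2-TZVP//B3LYP-D3(BJ)/def2-SVP in the gas phase came out 2.6 kcal/mol too low.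

What does the level do to that number? The geometries stay fixed while the energy is evaluated anew, and the barrier in electronic energy above the separated molecules in the gas phase, always with the saddle point and the minima on both sides as optimised at B3LYP-D3(BJ)/def2-SVP, comes to 25.1 kcal/mol at B3LYP-D3(BJ)/def2-SVP, 23.9 kcal/mol at B3LYP-D3(BJ)/6-31G(d), 31.1 kcal/mol at M06-2X/def2-TZVP, 31.1 kcal/mol at ωB97X-D/def2-TZVP and 30.6 kcal/mol at ωB97M-V/def2-TZVP. Each value can also be read as a shift from the level that supplied the geometries. First, in electronic energy in the gas phase, the change from B3LYP-D3(BJ)/def2-SVP to B3LYP-D3(BJ)/6-31G(d)//B3LYP-D3(BJ)/def2-SVP lowers the barrier, counted from the separated molecules, by 1.2 kcal/mol. Next, in electronic energy in the gas phase, the change from B3LYP-D3(BJ)/def2-SVP to M06-2X/def2-TZVP//B3LYP-D3(BJ)/def2-SVP raises the barrier, counted from the separated molecules, by 6.0 kcal/mol. Then, in electronic energy in the gas phase, the change from B3LYP-D3(BJ)/def2-SVP to ωB97X-D/def2-TZVP//B3LYP-D3(BJ)/def2-SVP raises the barrier, counted from the separated molecules, by 6.0 kcal/mol.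

What does a continuum around the molecules do? For acetonitrile, at B3LYP-D3(BJ)/def2-SVP, in electronic energy, a conductor-like polarizable continuum model of acetonitrile in place of the gas phase moves the barrier, counted from the separated molecules, by 0.2 kcal/mol: the two values count as about the same. With its second model, at B3LYP-D3(BJ)/def2-SVP, in electronic energy, the SMD (solvation model based on density) continuum model of acetonitrile in place of the gas phase moves the barrier, counted from the separated molecules, by 0.2 kcal/mol: the two values count as about the same. For toluene, at B3LYP-D3(BJ)/def2-SVP, in electronic energy, a conductor-like polarizable continuum model of toluene in place of the gas phase moves the barrier, counted from the separated molecules, by 0.1 kcal/mol: the two values count as about the same. Its second model completes the set: at B3LYP-D3(BJ)/def2-SVP, in electronic energy, the SMD (solvation model based on density) continuum model of toluene in place of the gas phase moves the barrier, counted from the separated molecules, by 0.0 kcal/mol: the two values count as about the same.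

Where does the step lead? The calculation arrives at a reaction energy of -26.2 kcal/mol in electronic energy between the separate, relaxed molecules of the two sides at ωB97M-V/def2-TZVP//B3LYP-D3(BJ)/def2-SVP in the gas phase. The blind forecast of -18.0 kcal/mol for the reaction energy in electronic energy between the separate, relaxed molecules of the two sides at ωB97M-V/def2-TZVP//B3LYP-D3(BJ)/def2-SVP in the gas phase came out 8.2 kcal/mol too high. The path carries a reaction energy of -26.7 kcal/mol in electronic energy between the minima at the two ends of the path at ωB97M-V/def2-TZVP//B3LYP-D3(BJ)/def2-SVP in the gas phase. The path also has a reaction energy of -25.7 kcal/mol in electronic energy between the minima at the two ends of the path at B3LYP-D3(BJ)/def2-SVP in the gas phase. This step's numbers are for its exo transition state.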